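`CCC(=O)c1cn[c:7]([N:3]=[N+:2]=[N-:4])[n:9]c1>>CCC(=O)c1cn[c:7]2[n:3][n:2][n:4][n:9]2c1`

`c1ccc(-c2cn[c:7]([N:3]=[N+:2]=[N-:4])[n:9]c2)cc1>>c1ccc(-c2cn[c:7]3[n:3][n:2][n:4][n:9]3c2)cc1`

As drawn, from left to right, either reaction is an azide-tetrazole ring closure.

The propanoyl member and the phenyl member share one reacting core. Each reactant is a pyrimidine, a six-membered ring of four carbon atoms and two nitrogen atoms, with an azide chain on the ring carbon that stands between the two ring nitrogens. That carbon is C7, and N9 is one of its two ring neighbours. The chain runs from N3, bonded to C7, through the central N2 to the terminal N4; as drawn, N2 bears a formal positive charge and N4 a formal negative charge. In the ring closure, the terminal N4 bonds to the ring nitrogen N9: N9-N4 forms, and no bond breaks. C7-N3 gains double-bond character. The two members differ in one group. The propanoyl member carries a propanoyl group, a ketone carbonyl joined to an ethyl chain, and the phenyl member carries a phenyl ring. This group stands on the ring carbon opposite C7, which is neither a reacting atom nor bonded to one; a ring carbon lies between it and N9. Each product is a fused bicycle, in which a five-membered tetrazole ring of one carbon atom and four nitrogen atoms joins the six-membered ring. The two rings share C7 and N9, and the propanoyl or phenyl group stays in its place on the six-membered ring.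

The geometries come from B3LYP-D3(BJ)/def2-SVP for both kinds of energy, the harmonic frequencies from the same level; which barrier is the lower is said only for gaps over 1.0 kcal/mol; both members' barriers are counted from the reactant at its lowest located minimum; the numbers compared are barriers at B3LYP-D3(BJ)/def2-SVP in the gas phase; 298.15 K and 1 atm, ideal gas, are the conditions of the free energies.

In electronic energy the barrier is 26.0 kcal/mol for the propanoyl member and 24.8 kcal/mol for the phenyl member; between the two lies a gap of 1.2 kcal/mol, the phenyl member being the lower.

In free energy, the propanoyl member has a barrier of 26.4 kcal/mol and the phenyl member one of 25.1 kcal/mol; the gap is 1.3 kcal/mol, and the lower barrier is the phenyl member's.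

From electronic energy to free energy the propanoyl member's barrier moves by +0.4 kcal/mol and the phenyl member's by +0.3 kcal/mol; with its sign, as the phenyl member's barrier less the propanoyl member's, the gap reads -1.2 kcal/mol and then -1.3 kcal/mol: a move of 0.1 kcal/mol.

Among 424 counted pairs that 368 reactions of the class form, a single barrier moves by a median of 0.3 kcal/mol, the gap of a pair by a median of 0.1 kcal/mol, signs left aside; eight of ten gaps stay within 0.3 kcal/mol; counted over the 82 pairs whose gap is called in electronic energy: the same order in free energy in 79, the other order in none, too close to call in 3; the count takes in this pair too.

For a further pair of this class, the gap in free energy is estimated as the gap in electronic energy, plus or minus 0.3 kcal/mol in eight cases of ten; against a gap's 0.1 kcal/mol, a barrier's own median move is 0.3 kcal/mol: twice as much or more; the 0.3 kcal/mol comes from the spread of the gaps' moves and says nothing of the error of the harmonic treatment.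

This pair's gap moves by 0.1 kcal/mol, within the allowance of 0.3 kcal/mol; the order of the two holds, with the phenyl member the lower in electronic energy as in free energy.

How often such an estimate holds was counted on some computed cases of the class; for further cases it may hold less often.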